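Student: for `CC(C)(C)O[C:6]1=[C:8](Cl)[C:5](=[O:7])[C:4](=[O:10])[O:2]1>>CC(C)(C)O[C:6]([C:8](Cl)=[C:5]=[O:7])=[O:2].[C-:4]#[O+:10]`, how high is the climb, and what does the transition state look like?

Tutor: Begin with what a forecaster had in hand. The forecaster could see the structures, the bonds that change, the level and the medium, but it could see no number of the calculation. You can read the same structures, so let us do that together, one thing at a time.

The reactant is a five-membered ring. Going round it, we meet O2, C4, C5, C8 and C6, and C6 closes back onto O2. C4 carries the carbonyl oxygen O10, C5 carries the carbonyl oxygen O7, C8 carries a chlorine, and C6 carries the tert-butoxy group. On the product side, C4 and O10 stand alone as carbon monoxide, so O2-C4 and C4-C5 both break. What remains is an open chain. In that chain O2-C6 rises to a double bond, C5-C8 rises to a double bond, and C8-C6 drops to a single bond, while in the carbon monoxide C4-O10 rises to a triple bond.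

The step drawn here, read from left to right, is a loss of carbon monoxide from a furan-2,3-dione to an alpha-oxoketene.

Now the reasoning from the structures alone. The forecaster thought that a bond between two carbonyl carbons should be weak and poor in electrons. It expected C4-C5 to be stretched a long way at the transition state. The forecaster argued that O2 could go on donating its lone pairs into C4 as the ring opened, and that O2-C4 should therefore lengthen only modestly. For the height of the climb, the forecaster reasoned that a stable open-chain product and an excellent leaving fragment should hold the barrier down. The forecaster concluded that the transition state should be central, and that one bond would be largely broken while the other would only begin to give way.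

Let us leave the reasoning there and turn to the calculation, taking the height of the climb as our starting point. Unless something else is named, an energy here is an electronic energy at B3LYP-D3(BJ)/def2-TZVP on geometries from B3LYP-D3(BJ)/def2-SVP in the gas phase, and a barrier is counted from the reactant at its lowest located minimum. The calculation gives a barrier in electronic energy above the reactant at its lowest located minimum at B3LYP-D3(BJ)/def2-TZVP//B3LYP-D3(BJ)/def2-SVP in the gas phase that comes to 19.1 kcal/mol. The blind forecast of 28.0 kcal/mol for the barrier in electronic energy above the reactant at its lowest located minimum at B3LYP-D3(BJ)/def2-TZVP//B3LYP-D3(BJ)/def2-SVP in the gas phase came out 8.9 kcal/mol too high. The two ends of the step are separated by an 8.6 kcal/mol reaction energy in electronic energy between the separate, relaxed molecules of the two sides at B3LYP-D3(BJ)/def2-TZVP//B3LYP-D3(BJ)/def2-SVP in the gas phase.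

Next come the two breaking bonds, one at a time. Take the carbon-oxygen side: the path starts with O2-C4 at 1.42 Å at the reactant end of the path and comes to O2-C4 at 2.14 Å at the transition state. The forecast of 1.58 Å for O2-C4 came out 0.56 Å too short. On the carbon-carbon side, the path starts with C4-C5 at 1.56 Å at the reactant end of the path and comes to C4-C5 at 2.05 Å at the transition state. The forecast of 2.05 Å for C4-C5 came out exactly right, which counts as a hit.

Lengths alone leave one question open: how far has each bond come on its way from reactant to product? By bond order is meant the Wiberg bond order in the IAO basis, by charge the IAO charge, at B3LYP-D3(BJ)/def2-SVP. The saddle point has a bond order of 0.20 for O2-C4 at the transition state and a bond order of 0.37 for C4-C5. The bonds of the open chain show a bond order of 1.54 for O2-C6, a bond order of 1.44 for C5-C8 and a bond order of 1.10 for C8-C6. The two carbonyl groups carry a bond order of 2.42 for C4-O10 and a bond order of 1.93 for C5-O7.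

Now set each breaking bond against its own start and finish. O2-C4 stands at 79% of its change in bond order, and C4-C5 stands at 58% of its change in bond order. Along the path C4-C5 lags behind O2-C4. The pair shows a synchronicity of 0.84 at the transition state. Along the path the bonds change in one stage. On average the two breaking bonds stand at 69% of their change in bond order at the transition state. The blind forecast that the transition state would be central does not hold: the transition state is late.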